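Before any number, I retell what somebody reasoned who had only the drawings. The forecaster thought at once of a shift of a saturated carbon group across a three-carbon chain. The forecaster reasoned that such a shift should be intrinsically difficult. It reasoned that the migrating carbon would have to stay attached to both ends in a bridging arrangement. The forecaster pictured a poor orbital match for that passage. It thought that a secondary carbon with two methyl groups could not easily take up a tight, inverted arrangement. The forecaster inferred that both partial bonds would therefore be long. The forecaster argued that the amino group would help somewhat, and it thought that a secondary carbon would tolerate a loosened state. The forecaster judged that the barrier should stay high all the same. The forecaster assumed that giving up the conjugated chain for a ketene with an unconjugated amine would cost energy. From that cost it expected a late transition state. It expected the breaking bond to be rather long there, and it guessed that the forming bond would be not much shorter.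

Now I go through the step myself, structures first. I start from `C[CH:9](C)[C:4](=O)/[CH:5]=[CH:6]/N`. C9 is the central carbon of the isopropyl group. It is bonded to C4, the carbonyl carbon. C4 is bonded to C5. C5 is joined to C6 by the drawn double bond. C6 carries the amino group. That is the whole reacting chain.

I end at `C[CH:9](C)[C@@H:6](N)[CH:5]=[C:4]=O`. Here C9 is attached to C6. C4 still carries its oxygen. What must happen? C9-C6 forms. C9-C4 breaks. C4-C5 rises to a double bond. C5-C6 drops to a single bond. One bond forms and one bond breaks. I commit to that list and move on.

Which atoms take part at the saddle point? C9, C4, C5 and C6. They close a ring of four atoms there. Does the path pause anywhere? In the calculation, the path runs in one stage.

Geometry next. I take the new bond. The optimised saddle point has C9-C6 at 2.27 Å at the transition state. On this distance, the forecast of 2.20 Å for C9-C6 is 0.07 Å shorter than the calculated value and counts as a hit. For scale, the same contact ends as C9-C6 at 1.55 Å at the product end of the path.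

Then the old bond. It starts as C9-C4 at 1.54 Å at the reactant end of the path. The computed saddle point puts C9-C4 at 2.16 Å at the transition state. The forecast of 2.25 Å for C9-C4 is 0.09 Å longer than the calculated value and counts as a hit. The guessed order of the lengths does not hold, though: the forming bond comes out longer than the breaking bond, not shorter.

Lengths alone do not tell me how much bonding is left. I want bond orders. A word on their meaning: the bond orders are of Wiberg's kind, in the IAO basis and the charges are IAO charges, at B3LYP-D3(BJ)/def2-SVP. The migrating carbon keeps a bond order of 0.33 for C9-C6 at the transition state and a bond order of 0.37 for C9-C4. The backbone shows a bond order of 1.52 for C4-C5 and a bond order of 1.11 for C5-C6.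

What does the migrating carbon carry? I compare like with like. C9 goes from a charge of -0.12 e on C9 at the reactant end of the path to a charge of -0.22 e on C9 at the transition state. I note that and go on.

How high is the pass? The convention comes before the number: unless something else is named, an energy here is an electronic energy at ωB97M-V/def2-TZVP on geometries from B3LYP-D3(BJ)/def2-SVP in the gas phase, and a barrier is counted from the minimum at the reactant end of the path. The product side gives a reaction energy in electronic energy between the minima at the two ends of the path at ωB97M-V/def2-TZVP//B3LYP-D3(BJ)/def2-SVP in the gas phase that comes to 14.1 kcal/mol. The climb itself comes out as a barrier in electronic energy above the minimum at the reactant end of the path at ωB97M-V/def2-TZVP//B3LYP-D3(BJ)/def2-SVP in the gas phase that comes to 75.4 kcal/mol. As to the height, the blind forecast of 52.0 kcal/mol for the barrier in electronic energy above the minimum at the reactant end of the path at ωB97M-V/def2-TZVP//B3LYP-D3(BJ)/def2-SVP in the gas phase lies 23.4 kcal/mol under the calculated value.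

One question is left. Where along the change does the saddle point stand? I count progress in bond order. For the new bond, C9-C6 stands at 34% of its change in bond order at the transition state. For the old bond, C9-C4 stands at 61% of its change in bond order. Over the pair, the two forming and breaking bonds have made 47% of their change in bond order on average. Regarding the position, the blind forecast that the transition state would be late does not hold: this is a central transition state.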